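I start with what is drawn. One partner is `C[C:3](=O)[OH:4]`: C3 carries a methyl group, a doubly bonded oxygen and the hydroxyl oxygen O4. The other partner is `N[CH:7]=[O:2]`: C7 carries an amino group, one hydrogen and the doubly bonded oxygen O2. The product is `C[C:3](=O)[O:2][C@@H:7](N)[OH:4]`. There O2 bridges C3 and C7, and C7 now bears the amino group, its hydrogen and the hydroxyl group built on O4.

I list the changes. C3-O2 forms. O4-C7 forms. C3-O4 breaks. C7-O2 drops to a single bond. O4 has its hydrogen on both sides of the arrow, so no proton has to move. The reacting atoms C3, O4, C7 and O2 form a ring of four atoms at the transition state.

What would one expect from the structures alone? The forecaster reasoned that the amino group pushes electron density onto O2 and makes it the attacking atom. It reasoned that C3 should be the atom that takes this attack. The forecaster concluded that C3-O2 would change before O4-C7. It thought that C7 could accept O4 only once O2 was drawn into the new ester linkage. The forecaster pictured a path in two stages, with the release of O4 toward C7 expected as a second phase. The forecaster judged the product poorer than the two partners, so it expected a late transition state. For the barrier, the forecaster argued that the small ring and the poorer product should make it high, and it committed to a value.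

Now I walk the path. I fix the conventions before any number: barriers are counted from the complex of the two partners; unless something else is named they are given in electronic energy, in the gas phase, at B3LYP-D3(BJ)/def2-SVP. I also fix one term: by bond order is meant the Wiberg bond order in the IAO basis.

I go straight to the top of the profile and look at all three bonds around C3 and C7. In the calculation, 40% into the stretch of the path in which the bonds change, the electronic energy at B3LYP-D3(BJ)/def2-SVP in the gas phase stands at 57.7 kcal/mol above the complex of the two partners; O4-C7 is 1.86 Å long (bond order 0.41), C3-O2 is 1.65 Å long (0.55), C3-O4 is 1.75 Å long (0.50). This point is the summit, and the calculation gives a barrier in electronic energy above the complex of the two partners at B3LYP-D3(BJ)/def2-SVP in the gas phase that comes to 57.7 kcal/mol. On the same geometry, the second level yields a barrier in electronic energy above the complex of the two partners at ωB97M-V/def2-TZVP//B3LYP-D3(BJ)/def2-SVP in the gas phase that comes to 55.4 kcal/mol. On the height: the blind forecast of 42.0 kcal/mol for the barrier in electronic energy above the complex of the two partners at B3LYP-D3(BJ)/def2-SVP in the gas phase was 15.7 kcal/mol too low.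

Where does the summit lie among the bond changes? The blind forecast that the transition state would be late does not hold: judged by how far the bond changes have come, the transition state is central.

Next I move past the summit. I want to see what is left of the old link from C3 to O4 and how the two new links stand. Further on, 76% into the stretch of the path in which the bonds change, the electronic energy at B3LYP-D3(BJ)/def2-SVP in the gas phase stands at 31.5 kcal/mol above the complex of the two partners; O4-C7 is 1.44 Å long (bond order 0.92), C3-O2 is 1.39 Å long (0.95), C3-O4 is 2.28 Å long (0.04).

Which of the two new bonds goes first? Regarding the sequence, the blind forecast that C3-O2 would change before O4-C7 along the path has the numbers leaning for it: they put C3-O2 ahead, though not by enough on every measure for a firm call.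

One question remains: how many phases does the path have? The forecast that the path would run in two stages does not hold: along the path the bonds change in one stage.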